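Start with the frontier orbitals of the two molecules in front of you. Partner A is `C[N:7]=[N+:8]=[N-:6]`, which bears N6, N7 and N8, and partner B is `C[C:3]#[C:2]c1ccc(Br)cc1`, which bears C2 and C3. For partner A, the calculation places the HOMO of partner A at -7.0 eV at B3LYP-D3(BJ)/def2-SVP and the LUMO of partner A at -0.8 eV at B3LYP-D3(BJ)/def2-SVP. Partner B has the HOMO of partner B at -6.2 eV at B3LYP-D3(BJ)/def2-SVP and the LUMO of partner B at -1.2 eV at B3LYP-D3(BJ)/def2-SVP. Which filled orbital sits closer to which empty one? The gap from the HOMO of partner B to the LUMO of partner A at B3LYP-D3(BJ)/def2-SVP, 5.5 eV, is smaller than the gap from the HOMO of partner A to the LUMO of partner B at B3LYP-D3(BJ)/def2-SVP, 5.9 eV.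

Now look at the step as drawn: `C[N:7]=[N+:8]=[N-:6].C[C:3]#[C:2]c1ccc(Br)cc1>>C[n:7]1[n:8][n:6][c:3](C)[c:2]1-c1ccc(Br)cc1`. As drawn, from left to right, this step is a 1,3-dipolar cycloaddition of an azide to an alkyne.

What can you read off the drawing? Two new bonds form, N7-C2 and N6-C3. The product holds a ring of five atoms. Now check what sits on the reacting atoms. N7 carries a methyl group, and N8 stands between N7 and N6. C2 carries the benzene ring with its bromine, and C3 carries a methyl group. So what do you ask of the saddle point? How long are the two new bonds there, how far has each come, and where does the saddle point lie between the two ends of the path?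

Take the distances. The optimised structure has 2.23 Å for N7-C2 and 2.14 Å for N6-C3 at the transition state. For comparison, the finished ring has an N7-C2 distance of 1.37 Å at the product end of the path and an N6-C3 distance of 1.36 Å. Next, how far has each bond come? By bond order is meant the Wiberg bond order in the IAO basis, by charge the IAO charge, at B3LYP-D3(BJ)/def2-SVP. The saddle point carries an N7-C2 bond order of 0.25 at the transition state and an N6-C3 bond order of 0.31. The bonds already drawn between the reacting atoms carry an N7-N8 bond order of 1.47, an N8-N6 bond order of 2.10 and a C2-C3 bond order of 2.42. In terms of progress, N7-C2 has made 20% of its change in bond order, and N6-C3 has made 23% of its change in bond order. Which of the two new bonds has come further? At the transition state, N6-C3 and N7-C2 are about equally far along. And the position on the path? On average the two forming bonds stand at 22% of their change in bond order at the transition state, and the saddle point is early. As for the shape of the path, along the path the bonds change in one stage.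

How high is the climb? Here, unless something else is named, an energy here is an electronic energy at ωB97M-V/def2-TZVP on geometries from B3LYP-D3(BJ)/def2-SVP in the gas phase and a barrier is counted from the complex of the two partners. The calculation gives a barrier of 25.2 kcal/mol above the complex of the two partners, in electronic energy at ωB97M-V/def2-TZVP//B3LYP-D3(BJ)/def2-SVP in the gas phase. And where does the step end? It ends with a reaction energy of -68.1 kcal/mol between the minima at the two ends of the path, in electronic energy at ωB97M-V/def2-TZVP//B3LYP-D3(BJ)/def2-SVP in the gas phase.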